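Start with the drawings. The ketene `Cc1ccc([C:3](=[O:10])[CH:6]=[C:8]=[O:7])cc1` has a 4-methylphenyl group on C3, the carbon that carries O10, and `[O:7]=[C:8]=[CH:6][C:3](=[O:10])c1c(F)c(F)c(F)c(F)c1F` has a pentafluorophenyl group on that same carbon. Everything else stays identical: C3 is joined to C6, C6 to the ketene carbon C8, and C8 to O7. The partner in both reactions is `[CH:1]#[C:2]OC`, with the methoxy group on C2 and a hydrogen on C1. For the 4-methylphenyl member the whole step is `Cc1ccc([C:3](=[O:10])[CH:6]=[C:8]=[O:7])cc1.CO[C:2]#[CH:1]>>CO[c:2]1[o:10][c:3](-c2ccc(C)cc2)[cH:6][c:8](=[O:7])[cH:1]1`. Two bonds form, O10-C2 and C8-C1, and a ring closes across the two alkyne carbons. The change therefore sits on C3, next to O10, an atom that gains a bond, with C6 standing between it and C8.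

From the structures one would expect the methoxy-bearing alkyne to push electrons into the ketene as the acceptor. The forecaster reasoned that the 4-methylphenyl group would raise the accepting orbital and slightly weaken that interaction. It reasoned that the pentafluorophenyl group would pull density away from C3 and O10 and make the ketene a better acceptor. The forecaster concluded that the pentafluorophenyl member should react through the lower barrier. The forecaster guessed a figure for the gap as well.

What follows is electronic energy at ωB97M-V/def2-TZVP on geometries from B3LYP-D3(BJ)/def2-SVP in the gas phase wherever nothing else is named, with each barrier counted from the separated molecules. On the direction of the effect, the blind forecast that the pentafluorophenyl member would have the lower barrier holds: the barrier in electronic energy above the separated molecules at ωB97M-V/def2-TZVP//B3LYP-D3(BJ)/def2-SVP in the gas phase for the pentafluorophenyl member, 7.7 kcal/mol, is lower than that for the 4-methylphenyl member, 10.2 kcal/mol. For the size of the gap, the blind forecast of 2.0 kcal/mol for the gap by which the pentafluorophenyl member would lie below the other, both barriers taken in electronic energy above the separated molecules at ωB97M-V/def2-TZVP//B3LYP-D3(BJ)/def2-SVP in the gas phase, came out 0.5 kcal/mol too small, which counts as a hit. Going from one member to the other, the barrier in electronic energy above the separated molecules at ωB97M-V/def2-TZVP//B3LYP-D3(BJ)/def2-SVP in the gas phase of the 4-methylphenyl member lies 2.5 kcal/mol above that of the pentafluorophenyl member.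

Now the transition states, bond by bond. O10 sits on the changed carbon, and the bond to look at now is O10-C2. O10-C2 at the transition state of the pentafluorophenyl member, 2.68 Å, is longer than that bond at the transition state of the 4-methylphenyl member, 2.64 Å. The new bond at the other end of the ring is C8-C1, from the ketene carbon to the hydrogen-bearing alkyne carbon. C8-C1 at the transition state of the pentafluorophenyl member, 2.15 Å, is longer than that bond at the transition state of the 4-methylphenyl member, 2.10 Å. By bond order is meant the Wiberg bond order in the IAO basis, at B3LYP-D3(BJ)/def2-SVP. Within each member, at the transition state of the pentafluorophenyl member, O10-C2 is less advanced than C8-C1, and at the transition state of the 4-methylphenyl member, O10-C2 is less advanced than C8-C1. Setting the members side by side, the two members are about the same in the share of its change in bond order that O10-C2 has made and the share of its change in bond order that C8-C1 has made, all at the transition state. On the position along the path, the transition state is early in both members.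

The products are `COc1cc(=O)cc(-c2ccc(C)cc2)o1` and `COc1cc(=O)cc(-c2c(F)c(F)c(F)c(F)c2F)o1`. For where the step ends, the reaction energy in electronic energy between the separate, relaxed molecules of the two sides at ωB97M-V/def2-TZVP//B3LYP-D3(BJ)/def2-SVP in the gas phase for the pentafluorophenyl member, -71.3 kcal/mol, and that for the 4-methylphenyl member, -70.7 kcal/mol, are about the same. Back at the barriers, the barrier in electronic energy above the separated molecules at B3LYP-D3(BJ)/def2-SVP in the gas phase for the pentafluorophenyl member, 1.2 kcal/mol, is lower than that for the 4-methylphenyl member, 3.2 kcal/mol.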